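In `C/C(C1OCCO1)=[C:5]1\[CH2:6][C:4](=O)[O:9]1>>CC(C1OCCO1)=[C:5]=[CH2:6].O=[C:4]=[O:9]`, the carbonyl carbon C4 sits next to the methylene carbon C6, and the ring oxygen O9 sits on C5, the ring carbon that carries the double bond out of the ring. As drawn, from left to right, this step is a loss of carbon dioxide from a 4-alkylidene beta-lactone to an allene.

The reactant `C/C(=C1\CC(=O)O1)C1OCCO1` is one molecule with two rings. The lactone ring has four atoms and is a cyclic ester. The other ring is a dioxolane, a five-membered cyclic acetal with two oxygens. The alkene carbon outside the lactone has no label; it carries a methyl group and the dioxolane, which is attached through its carbon between the two oxygens.

On the right stand two molecules. The first, `[CH2:6]=[C:5]=C(C)C1OCCO1`, is an allene: C5 is the middle carbon of a chain of three carbons joined by two double bonds, and C6 is the methylene end of that chain. The second, `O=[C:4]=[O:9]`, is carbon dioxide, made up of C4, O9 and the carbonyl oxygen of the lactone.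

Two bonds of the lactone ring break: C6-C4 and O9-C5. The four ring atoms part into two pairs, C6 with C5 in the allene and C4 with O9 in carbon dioxide. C6-C5 rises to a double bond. C4-O9 rises to a double bond as well.

The class is one in which one molecule becomes two; the geometries, the harmonic frequencies and the energies all come from one level, B3LYP-D3(BJ)/def2-SVP in the gas phase; both reaction energies are taken between the separate, relaxed molecules of the two sides, the reactant side's energy being taken off the product side's; 298.15 K, every species an ideal gas at 1 atm. For this step the calculation gives a reaction energy of 2.0 kcal/mol in electronic energy and of -12.2 kcal/mol in free energy: its correction is -14.2 kcal/mol. -12.1 kcal/mol is the entropy term by itself: splitting one molecule into two trades vibration for translation and rotation; beside the entropy term stands -2.1 kcal/mol of zero-point energy and thermal enthalpy. Leaving the class aside and counting all 8,144 computed steps in which one molecule becomes two, none larger than 24 non-hydrogen atoms, the corrections centre on a median of -15.1 kcal/mol, with four in five between -17.1 kcal/mol and -13.3 kcal/mol; where no class is known, take 15.1 kcal/mol off the electronic reaction energy and keep a margin of 2.0 kcal/mol. That margin comes from the steps counted, most of which lose a small molecule, and does not hold for every class: many steps that split a molecule take off about 18 kcal/mol. -14.1 kcal/mol is the median correction of 60 counted steps of this one class; four in five of them lie from -14.3 kcal/mol to -13.6 kcal/mol; the step told here stands inside that range. The finer rule puts the reaction energy in free energy of a further step of the class at its electronic reaction energy less 14.1 kcal/mol, margin 0.5 kcal/mol, as far as that range reaches from the median; it is the correction's spread that the margin measures: how accurate the reaction energy is at this level is another matter. For this step the count of molecules alone leads to -13.1 kcal/mol, the calculation to -12.2 kcal/mol: a gap of 0.9 kcal/mol, inside the count's margin of 2.0 kcal/mol. The class's rule, worked likewise: 2.0 kcal/mol less 14.1 kcal/mol gives -12.1 kcal/mol, 0.1 kcal/mol from the computed -12.2 kcal/mol, inside the class's margin of 0.5 kcal/mol; of the two the class's rule lands nearer.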